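Let us put the step on the board: `COc1c(ccc(c1)OC[C@@H]1C[N:5](CC[C@H]1c1ccc(cc1)F)CCC[CH2:9][Br:7])O>>Fc1ccc([C@@H]2CC[N+:5]3(CCC[CH2:9]3)C[C@H]2COc2ccc(O)c(c2)OC)cc1.[Br-:7]`. The forecaster thought of charge before anything else: two neutral groups should become a cation and an anion. The reaction is a cyclisation in which an amine displaces bromide from its own chain. On the board N5 bears a chain of four carbons that ends in C9, and C9 carries Br7. N5-C9 forms and C9-Br7 breaks. The product carries a new five-membered ring. N5 bears the positive charge there, and bromide stands apart as the anion.

The forecaster reasoned that the gas phase would offer nothing to support the growing ammonium and bromide charges. It expected this to be the main cost in the barrier. Only the attraction inside the ion pair should offset that cost. Bromide should be a good leaving group, and the primary carbon should be open to attack. The forecaster judged the trialkyl nitrogen a fairly strong nucleophile. The short tether should keep the approach from being collinear, and the forecaster expected the angle at the attacked carbon to bend and add a small cost. After weighing these points, the forecaster guessed one figure for the barrier.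

For the geometry, the forecaster reasoned that charge in the gas phase would have to separate extensively before the ion pair could pay it back. The transition state should therefore be late. The forecaster expected the carbon-bromine bond to be greatly stretched, and it expected the nitrogen-carbon bond to be fairly advanced. The tether should favour a compact forming bond. It guessed a length for each.

Now we turn from the drawing to the calculation. Behind both energies and geometries stands OrbMol v2 (a neural network potential). The scale is gas-phase electronic energy, from the minimum at the start of the path. How high is the step, then? We find a 25.7 kcal/mol barrier. The blind guess of 23.0 kcal/mol for the barrier lies 2.7 kcal/mol under the calculated value. For the balance of the whole step the computation returns a reaction energy of 3.7 kcal/mol from the first minimum to the last, the products lying together as an ion pair. The path was followed from one starting conformer.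

Now the two bonds. Wiberg bond orders come from GFN2-xTB. We read N5-C9 with a bond order of 0.35 in the transition state and C9-Br7 with a bond order of 0.52. Next come the lengths. Take N5-C9, where the optimised structures show N5-C9 measuring 1.53 Å at the product end of the path and N5-C9 at 2.01 Å at the saddle. The guess of 2.05 Å for N5-C9 is 0.04 Å longer than the calculated value. Then C9-Br7, where the computed structures have C9-Br7 at 1.95 Å in the path's first minimum and C9-Br7 at 2.53 Å at the transition state. The forecast of 2.55 Å for C9-Br7 is 0.02 Å longer than the calculated value. The potential mimics ωB97M-V in def2-TZVPD. The uphill reaction energy belongs to the gas phase. A polar solvent stabilises the ammonium and bromide ions, and there such a ring closure runs downhill.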